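Student: Which bonds go in this ketone, in what order, and how high is the climb?

Tutor: Let us take it slowly, and begin with which groups sit on the reacting atoms in `C[C@@H:6]1[CH:4]=[C:1](c2ccccn2)[CH2:3][C:2]1=[O:7]>>C/[CH:6]=[CH:4]\[C:1](c1ccccn1)=[CH2:3].[C-:2]#[O+:7]`. The ring on the left has five atoms. C2 is the carbonyl carbon, double-bonded to O7, and it has two carbon neighbours in the ring. One neighbour is C3, a plain methylene group. The other is C6, which carries the methyl group and one hydrogen. Next to C6 stands C4, which bears one hydrogen and is double-bonded to C1. C1 carries the pyridyl group and closes the ring through C3.

Now compare the right-hand side. The open chain runs C6, C4, C1, C3, with the methyl group still on C6 and the pyridyl group still on C1, and C2 has left with O7. Two bonds break, C6-C2 and C3-C2, and both of them are on the carbonyl carbon. C6-C4 rises to a double bond, C1-C3 rises to a double bond, and C4-C1 drops to a single bond. C2-O7 rises to the triple bond drawn in carbon monoxide.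

The step drawn here, read from left to right, is a cheletropic loss of carbon monoxide from a cyclic ketone to a diene.

Before any number, here is what a forecaster would make of these structures. The forecaster reasoned that both breaking bonds share C2, so one transition state should carry the whole event. It expected no intermediate to stop at, because the remaining bond to the carbonyl carbon would collapse once either bond had substantially broken. The forecaster reasoned that the barrier would come from two strong carbon-carbon bonds that would have to break, with only partial compensation from the new diene conjugation and the triple bond of carbon monoxide.

The two bonds were not expected to be equal. Stretching C6-C2 should build an allylic fragment across C6, C4 and C1, with the methyl group at one end and the pyridyl group at the other, and both groups were expected to stabilize it. Stretching C3-C2 would instead build a fragment across C3, C1 and C4, with the pyridyl group at the centre, where it should be less useful, and with no alkyl group to help. The forecaster concluded that C6-C2 would lengthen earlier and C3-C2 would lag behind. The forecaster reasoned that the energy would turn down only once both bonds had stretched a long way and the diene and carbon monoxide had largely formed; it judged that the transition state would be central.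

Now turn to the calculation. The level is B3LYP-D3(BJ)/def2-SVP in the gas phase and the energies are given in electronic energy, unless something else is named; a barrier is counted from the minimum at the reactant end of the path. The bond orders are of Wiberg's kind, in the IAO basis and the charges are IAO charges.

The things to watch are the two bonds on C2. Here is the first place to look at them: at 4% of the stretch of the path in which the bonds change the electronic energy at B3LYP-D3(BJ)/def2-SVP in the gas phase is 19.2 kcal/mol above the minimum at the reactant end of the path, with C6-C2 at 1.64 Å (bond order 0.88), C3-C2 at 1.62 Å (0.90).

Now follow the same two bonds along the path and look for the top of the energy. Where does the transition state lie? The transition state lies at 54% of the stretch of the path in which the bonds change. Look at the two bonds on C2 there: at 54% of the stretch of the path in which the bonds change the electronic energy at B3LYP-D3(BJ)/def2-SVP in the gas phase is 57.2 kcal/mol above the minimum at the reactant end of the path, with C6-C2 at 2.16 Å (bond order 0.36), C3-C2 at 2.14 Å (0.39). The point at 54% of that stretch is not the path's end: its energy stands 26.0 kcal/mol above the minimum at the product end of the path. The step has a reaction energy in electronic energy between the minima at the two ends of the path at B3LYP-D3(BJ)/def2-SVP in the gas phase that comes to 31.2 kcal/mol.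

And how does the place of the transition state read? The blind forecast that the transition state would be central does not hold: judged by how far the bond changes have come, the transition state is late.

Do the two bonds change together or one after the other? Take each bond in turn and ask where it is half changed. C6-C2 is half changed at 46% of the stretch of the path in which the bonds change, and C3-C2 is half changed at 48% of that stretch. C6-C2 and C3-C2 are about equally far along at the transition state. On the sequence, the blind forecast that C6-C2 would change before C3-C2 along the path does not hold: along the path C6-C2 and C3-C2 change together. The forecast that the path would run in one stage holds: along the path the bonds change in one stage.

That leaves your question about the climb. The calculation gives a 57.2 kcal/mol barrier in electronic energy above the minimum at the reactant end of the path at B3LYP-D3(BJ)/def2-SVP in the gas phase. Beside it stands a 60.5 kcal/mol barrier in electronic energy above the minimum at the reactant end of the path at ωB97M-V/def2-TZVP//B3LYP-D3(BJ)/def2-SVP in the gas phase. For the height, the blind forecast of 48.0 kcal/mol for the barrier in electronic energy above the minimum at the reactant end of the path at B3LYP-D3(BJ)/def2-SVP in the gas phase came out 9.2 kcal/mol too low.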